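Two new bonds have to be made in `Cl/[CH:2]=[CH:5]/[CH:7]=[CH2:4].CC(=O)OC[CH:6]=[O:9]>>CC(=O)OC[C@H:6]1[CH2:4][CH:7]=[CH:5][C@H:2](Cl)[O:9]1`: C4-C6 and C2-O9. No pair of bonded atoms comes apart in the drawing; the changes beyond the two new bonds are changes of bond order. C6-O9 drops to a single bond, C4-C7 drops to a single bond, C5-C2 drops to a single bond, and C7-C5 rises to a double bond. The chlorine stays on C2 and the acetoxymethyl group stays on C6. The ring of the product has six atoms: O9, C2, C5, C7, C4 and C6. As drawn, from left to right, this step is a hetero-Diels-Alder reaction of a diene with a heterodienophile.

A discussion of this case has to be precise about what was optimised and what was not. The saddle point and the minima on both sides were optimised at B3LYP-D3(BJ)/def2-SVP, and each other level named below is a single point on those structures. At the saddle point the reacting atoms form a ring of six atoms, and the arrangement is exo, with acetoxymethyl as the reference group. Two questions are open for this one saddle point: how high is the barrier at each level, and how far does the number differ from level to level? A third concerns the two ends of the step: what is the reaction energy at each level? The level is B3LYP-D3(BJ)/def2-SVP in the gas phase, the energies are given in electronic energy and a barrier is counted from the separated molecules, unless something else is named.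

The differences come first, taken in the order that the names of the levels suggest. The first of the other levels keeps the functional of the optimisation and replaces the basis set. Set against B3LYP-D3(BJ)/def2-SVP, B3LYP-D3(BJ)/def2-TZVP//B3LYP-D3(BJ)/def2-SVP raises the barrier, counted from the separated molecules, by 3.4 kcal/mol; both barriers are in electronic energy in the gas phase. The second keeps that new basis set and replaces the functional. Set against B3LYP-D3(BJ)/def2-SVP, M06-2X/def2-TZVP//B3LYP-D3(BJ)/def2-SVP raises the barrier, counted from the separated molecules, by 5.5 kcal/mol; both barriers are in electronic energy in the gas phase. The third has the basis set of the optimisation, combined with a third functional. Set against B3LYP-D3(BJ)/def2-SVP, ωB97X-D/def2-SVP//B3LYP-D3(BJ)/def2-SVP raises the barrier, counted from the separated molecules, by 3.6 kcal/mol; both barriers are in electronic energy in the gas phase.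

The barriers themselves stand in the same order. The reference for all three differences is a 19.3 kcal/mol barrier at B3LYP-D3(BJ)/def2-SVP in the gas phase, in electronic energy, above the separated molecules. The first of the other levels assigns the step a 22.7 kcal/mol barrier at B3LYP-D3(BJ)/def2-TZVP//B3LYP-D3(BJ)/def2-SVP in the gas phase, in electronic energy, above the separated molecules. Next comes a 24.8 kcal/mol barrier at M06-2X/def2-TZVP//B3LYP-D3(BJ)/def2-SVP in the gas phase, in electronic energy, above the separated molecules. The list of barriers closes with a 22.9 kcal/mol barrier at ωB97X-D/def2-SVP//B3LYP-D3(BJ)/def2-SVP in the gas phase, in electronic energy, above the separated molecules.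

The remaining question leaves the saddle point and looks only at the two ends of the step. The reference here is a -33.8 kcal/mol reaction energy at B3LYP-D3(BJ)/def2-SVP in the gas phase, in electronic energy, between the separate, relaxed molecules of the two sides. The first of the other levels assigns the step a -26.8 kcal/mol reaction energy at B3LYP-D3(BJ)/def2-TZVP//B3LYP-D3(BJ)/def2-SVP in the gas phase, in electronic energy, between the separate, relaxed molecules of the two sides. Next comes a -33.4 kcal/mol reaction energy at M06-2X/def2-TZVP//B3LYP-D3(BJ)/def2-SVP in the gas phase, in electronic energy, between the separate, relaxed molecules of the two sides. The list closes with a -38.5 kcal/mol reaction energy at ωB97X-D/def2-SVP//B3LYP-D3(BJ)/def2-SVP in the gas phase, in electronic energy, between the separate, relaxed molecules of the two sides.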